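Here is the step: `[Pd+:2](<-[OH:1][B-:5]1(OCCO1)[c:4]1ccc(F)cc1)(<-[P:6](C(C)(C)C)(C(C)(C)C)C)[c:3]1n(-c2cccc(c2)C(F)(F)F)/c(=N\C(OCC)=O)sc1C>>[Pd:2](<-[OH:1][B:5]1OCCO1)(<-[P:6](C(C)(C)C)(C)C(C)(C)C)([c:3]1c(C)s/c(n1-c1cccc(c1)C(F)(F)F)=N/C(OCC)=O)[c:4]1ccc(F)cc1` Begin at the fluorine on the aryl ring and walk inward: ring carbon C4 sits on boron B5, which also holds the glycol ring through its oxygens and the hydroxyl O1, and O1 gives its electrons to palladium Pd2. Pd2 also holds P6 and C3, a carbon of a thiazole-type ring with a methyl group, a ring nitrogen carrying a trifluoromethylphenyl group, and an ethyl carbamate on the exocyclic nitrogen. P6 belongs to di-tert-butylmethylphosphine. The drawing leaves it out, but C4 bridges B5 and Pd2 from the start. The step is an aryl transfer from boron to palladium (a transmetalation). Pd2-C4 forms and C4-B5 breaks. The energies and geometries are those of OrbMol v2, a neural network potential.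

The forecaster, blind to any number, read palladium as a cationic centre under a strongly donating, bulky phosphine, with C3 opposite the bridging O1. Boron B5 looked electron-rich, carrying the glycol oxygens, the bridging oxygen and the fluoroaryl ring, and C4 already leaned toward the open site opposite P6, leaving the ring of Pd2, O1, B5 and C4 pre-organised. The forecaster therefore thought only a shift of the aryl was needed, and that the collapse of charge separation between cationic palladium and anionic boron gave a strong driving force in the gas phase, with boron relaxing to a planar neutral ester still held through O1. That pointed to a modest barrier and a clearly downhill step. Part of the gain was judged lost to the mutually cis carbon ligands, the weakly held hydroxyborane opposite C3 and the tert-butyl groups pressing on the new aryl, though this last was a mistake, since an aryl opposite P6 lies across the metal from those groups. At the saddle point the forecaster pictured C4 bridging, with the Pd2-C4 contact somewhat longer than a finished bond and C4-B5 stretched, a fairly early but genuinely shared structure.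

Now the calculated path. At the saddle point C4 stands opposite P6, and O1 opposite C3. Pd2-C4 is 2.40 Å in the form it leaves, 2.15 Å in the transition state and 2.05 Å in the form it reaches. On the forming bond at the transition state the forecaster named 2.20 Å, which is 0.05 Å too long. In the form it leaves C4-B5 is 1.64 Å, at the saddle point 1.97 Å. For the breaking bond at the saddle point the guess was 1.85 Å, 0.12 Å too short. Pd2-O1 is 2.10 Å in the form it leaves and 2.15 Å at the transition state. The angle C4-Pd2-O1 reads 77° at the saddle, against 68° in the form it leaves and 86° in the form it reaches. The total of the angles between the oxygens at B5 moves from 324° through 341° at the saddle point to 360°. Pd2-C3 keeps the value 1.99 Å from start to end. The potential imitates ωB97M-V in def2-TZVPD. Now the energies. Energies are gas-phase electronic energy, counted from the starting minimum. The path climbs over a 6.8 kcal/mol barrier. The path was followed from one initial conformer. For the barrier the forecast was 10.0 kcal/mol, 3.2 kcal/mol too high. The end lies 5.4 kcal/mol below the start, which leaves 12.2 kcal/mol for the reverse step. On end minus start the forecaster named -13.0 kcal/mol, which is 7.6 kcal/mol too low. Just this one step of the cycle was computed.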